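The ring of `O=[C:3]1[CH2:7][CH:2]=[CH:4][C@H:9](c2ccc(C(F)(F)F)cc2)[O:8]1` has six members as drawn: the ring oxygen O8, the carbonyl carbon C3, the methylene carbon C7, the alkene carbons C2 and C4, and C9. C3 carries the second, exocyclic oxygen and is bonded to both O8 and C7, and these atoms make up the ester group of the ring. C9 is bonded to O8 and C4, and it also carries a hydrogen and a phenyl ring with a trifluoromethyl group in the para position. The C2-C4 double bond lies between the methylene carbon on one side and the aryl-bearing carbon on the other.

The products as drawn are `O=[C:3]=[O:8]` and `[CH2:7]=[CH:2]/[CH:4]=[CH:9]\c1ccc(C(F)(F)F)cc1`. To reach them, C7-C3 and C9-O8 break. C7-C2 rises to a double bond, C4-C9 rises to a double bond, O8-C3 rises to a double bond, and C2-C4 drops to a single bond. As drawn, from left to right, this step is a retro-hetero-Diels-Alder loss of carbon dioxide from a 3,6-dihydro-2-pyranone to a diene.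

The saddle point of this step and the minima on both sides were optimised at B3LYP-D3(BJ)/def2-SVP, and each of the other levels discussed here is a single point on those geometries. Three questions are open. How high is the barrier at each level? What energy separates the ring from its two separate products? And how far does each barrier stand from the one at the level of the geometries?

Throughout, unless something else is named, an energy here is an electronic energy at B3LYP-D3(BJ)/def2-SVP in the gas phase, and a barrier is counted from the reactant at its lowest located minimum. The calculation finds a barrier in electronic energy above the reactant at its lowest located minimum at B3LYP-D3(BJ)/def2-SVP in the gas phase that comes to 38.0 kcal/mol. The single points on the same structures yield a barrier in electronic energy above the reactant at its lowest located minimum at M06-2X/def2-TZVP//B3LYP-D3(BJ)/def2-SVP in the gas phase that comes to 46.5 kcal/mol. The remaining set of single points gives a barrier in electronic energy above the reactant at its lowest located minimum at PBE0-D3(BJ)/def2-TZVP//B3LYP-D3(BJ)/def2-SVP in the gas phase that comes to 41.4 kcal/mol.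

Now the two sides of the reaction, each taken as relaxed molecules. The starting ring and its products are separated by a reaction energy of -1.1 kcal/mol in electronic energy between the separate, relaxed molecules of the two sides at B3LYP-D3(BJ)/def2-SVP in the gas phase. The next single points yield a reaction energy of -0.8 kcal/mol in electronic energy between the separate, relaxed molecules of the two sides at M06-2X/def2-TZVP//B3LYP-D3(BJ)/def2-SVP in the gas phase. The remaining entry for this step is a reaction energy of 0.8 kcal/mol in electronic energy between the separate, relaxed molecules of the two sides at PBE0-D3(BJ)/def2-TZVP//B3LYP-D3(BJ)/def2-SVP in the gas phase.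

That leaves the barrier of this one saddle point, level by level. Set against B3LYP-D3(BJ)/def2-SVP, M06-2X/def2-TZVP//B3LYP-D3(BJ)/def2-SVP raises the barrier, counted from the reactant at its lowest located minimum, by 8.5 kcal/mol, both in electronic energy in the gas phase. For the remaining level, set against B3LYP-D3(BJ)/def2-SVP, PBE0-D3(BJ)/def2-TZVP//B3LYP-D3(BJ)/def2-SVP raises the barrier, counted from the reactant at its lowest located minimum, by 3.4 kcal/mol, both in electronic energy in the gas phase.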